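The bonds that have to be made and broken are named here by the atom labels of this reaction: `N#Cc1cccc([C:5]2=[CH:8][CH2:1]O[CH2:6]2)c1>>N#Cc1cccc(-[c:5]2[cH:8][cH:1]o[cH:6]2)c1.[H][H]`. The step drawn here, read from left to right, is a loss of dihydrogen from a five-membered ring (a 1,4-elimination across the ring). On the left stands one molecule, `N#Cc1cccc([C:5]2=[CH:8][CH2:1]O[CH2:6]2)c1`: a dihydrofuran ring that carries on C5 a benzene ring with a cyano group meta to the link between the rings. On the right stand two molecules: the furan `N#Cc1cccc(-[c:5]2[cH:8][cH:1]o[cH:6]2)c1`, with that cyanophenyl group on C5, and dihydrogen, `[H][H]`. H1-H6 is the new bond, and it joins two hydrogen atoms drawn on different ring carbons in the reactant. H1-C1 breaks, and C6-H6 breaks. C1 and C6 are the two methylene carbons of the dihydrofuran ring. Each bears two hydrogens, and each loses one of them. Both of these carbons are bonded to the ring oxygen. The reactant ring has one double bond, C8-C5, and the product ring, written with localised double bonds, has two. C8-C5 drops to a single bond. C1-C8 rises to a double bond, and C5-C6 rises to a double bond. Everything here is at B3LYP-D3(BJ)/def2-SVP in the gas phase, the geometries and harmonic frequencies too; a reaction energy here is the product side's energy less the reactant side's, taken between the separate, relaxed molecules of the two sides; in this class one molecule becomes two; each species counts as an ideal gas at 1 atm, 298.15 K. The electronic reaction energy of this step, 13.4 kcal/mol, becomes -0.6 kcal/mol in free energy: the correction amounts to -14.0 kcal/mol. One molecule ends as two, so vibration has turned into free motion: the entropy term alone comes to -7.9 kcal/mol; the remaining -6.1 kcal/mol of the correction comes from zero-point energy and thermal enthalpy. Class aside, over 8,144 computed steps in which one molecule becomes two, none larger than 24 non-hydrogen atoms, the median of the corrections is -15.1 kcal/mol and four in five fall between -17.1 kcal/mol and -13.3 kcal/mol; without a class to go by, the estimate is the electronic reaction energy less 15.1 kcal/mol, give or take 2.0 kcal/mol. The margin is too narrow for some kinds of splitting, though, which take off about 18 kcal/mol. -14.7 kcal/mol is the median correction of 210 counted steps of this one class; four in five of them lie from -15.8 kcal/mol to -14.0 kcal/mol; this step lies at the upper end of that range. The class's rule gives a further step's reaction energy in free energy as its electronic reaction energy less 14.7 kcal/mol, give or take 1.1 kcal/mol, that range's farthest reach from its median; a margin here is on the correction alone, not on the reaction energy's own accuracy. This step by the coarser rule: -1.7 kcal/mol, against -0.6 kcal/mol from the calculation, a gap of 1.1 kcal/mol, inside that rule's margin of 2.0 kcal/mol. The class's rule on this step: 13.4 kcal/mol less 14.7 kcal/mol gives -1.3 kcal/mol, 0.7 kcal/mol from the computed -0.6 kcal/mol, inside the class's margin of 1.1 kcal/mol; of the two the class's rule lands nearer.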